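`Br[c:8]1o[cH:9][cH:1][cH:4]1.C[N:7]=[O:6]>>C[N:7]1[C@H:9]2O[C@:8](Br)([CH:4]=[CH:1]2)[O:6]1`

`CC[c:8]1o[cH:9][cH:1][cH:4]1.C[N:7]=[O:6]>>CC[C@@:8]12O[C@@H:9]([CH:1]=[CH:4]1)[N:7](C)[O:6]2`

One class holds both reactions shown: taken from left to right as drawn, either one is a hetero-Diels-Alder reaction of a diene with a heterodienophile.

The bromo member and the ethyl member share one partner and one set of bond changes. On the left-hand side of each stand a furan ring with a substituent on C8 and nitrosomethane, whose N7 carries a methyl group and a double bond to O6. On the right-hand side of each stands a single bicyclic molecule: C8, C4, C1, C9, N7 and O6 make up a six-membered ring, and the furan oxygen bridges C8 and C9. The right-hand side has two bonds that the left-hand side has not: C9-N7 forms, and C8-O6 forms. N7-O6 drops to a single bond. C9-C1 drops to a single bond, C4-C8 drops to a single bond, and C1-C4 rises to a double bond. The one group that is changed is the substituent on C8: a bromine atom in the bromo member, an ethyl group in the ethyl member. On both sides it stands directly on C8, an atom whose bonds change, and on the right-hand side C8 also carries O6. From C9, the other carbon that gains a bond, the group is separated by C8 and the furan oxygen.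

Only the level changes; the reaction energies stay electronic and in the gas phase; lower means further towards the negative; at 1.0 kcal/mol or less apart, two reaction energies are too close to call; the four numbers rest on the structures optimised at B3LYP-D3(BJ)/def2-SVP; right-hand side less left-hand side, taken between the separate, relaxed molecules of the two sides: that is either member's reaction energy.

Taken at M06-2X/def2-TZVP, the reaction energy is -6.8 kcal/mol in the bromo member's case and -8.5 kcal/mol in the ethyl member's; the difference comes to 1.7 kcal/mol, and the lower value belongs to the ethyl member.

The bromo member's reaction energy at ωB97M-V/def2-TZVP amounts to -8.3 kcal/mol, the ethyl member's to -9.5 kcal/mol; the ethyl member's reaction energy is the lower of the two, by 1.2 kcal/mol.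

The difference, the ethyl member's reaction energy less the bromo member's, is what a formal exchange would cost or give: the ethyl member's reaction forwards together with the bromo member's backwards.

Between M06-2X/def2-TZVP and ωB97M-V/def2-TZVP the shifts in reaction energy are -1.5 kcal/mol for the bromo member, -1.0 kcal/mol for the ethyl member: the difference goes from -1.7 kcal/mol to -1.2 kcal/mol, a change of 0.5 kcal/mol.

From 530 reactions of this class 527 pairs were formed and counted: signs aside, the median is 0.7 kcal/mol for a reaction energy's shift and 0.2 kcal/mol for a difference's change, and 0.5 kcal/mol bounds the change in eight pairs out of ten; a lower member can be named at M06-2X/def2-TZVP in 373 pairs: at ωB97M-V/def2-TZVP the same member is lower in 354, the other in none, and the call is too close in 19; this pair is part of that count.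

For a pair of the class that was not counted, take the difference at ωB97M-V/def2-TZVP to be its value at M06-2X/def2-TZVP: within 0.5 kcal/mol of that value eight times out of ten; in 354 of the 373 ranked pairs the lower member stays the same; the 0.2 kcal/mol of a difference compares with 0.7 kcal/mol for a reaction energy on its own: at least double; the accuracy of either level is not what these counts test.

This pair: a change of 0.5 kcal/mol in the difference, within the 0.5 kcal/mol that covers eight pairs in ten; and the ethyl member keeps the lower reaction energy from M06-2X/def2-TZVP to ωB97M-V/def2-TZVP.

How often such an estimate holds was counted on some computed cases of the class; for further cases it may hold less often.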